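`COC(=O)[C:1](C(=O)OC)=[S+:6][O-:3].CC(=O)[C:8]#[CH:9]`

The bonds to be made are C1-C8 and O3-C9, in the reaction `COC(=O)[C:1](C(=O)OC)=[S+:6][O-:3].CC(=O)[C:8]#[CH:9]>>COC(=O)[C:1]1(C(=O)OC)[S:6][O:3][CH:9]=[C:8]1C(C)=O`. As drawn, C1-S6 drops to a single bond and C8-C9 goes from a triple bond to a double bond, while S6-O3 is a single bond on both sides. In `COC(=O)[C:1](=[S+:6][O-:3])C(=O)OC`, C1 carries two ester groups and S6 carries O3, with a formal positive charge on S6 and a formal negative charge on O3. In `[CH:9]#[C:8]C(C)=O`, C8 carries the acetyl group and C9 is the terminal carbon, bearing the one hydrogen of the triple bond. Of these two alkyne carbons, C8 is the one that meets C1 and C9 is the one that meets O3. C1 is joined to S6 and S6 to O3, so the two new bonds close a ring of five atoms: C1, S6, O3, C9 and C8, as in `COC(=O)[C:1]1(C(=O)OC)[S:6][O:3][CH:9]=[C:8]1C(C)=O`. In that drawn ring, C1 is bonded to four atoms, the two ester carbons, S6 and C8, and the formal charges are gone. O3 is bonded to S6 and C9, and C8 and C9 stay joined, now by the ring's double bond. C8 keeps the acetyl group and C9 keeps its hydrogen. The carbonyl groups of the esters and of the acetyl group are drawn alike on both sides.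

The step drawn here, read from left to right, is a 1,3-dipolar cycloaddition of a sulfine (a thiocarbonyl oxide) to an alkyne.

For the energies from here on, the setting, unless another is named: electronic energy, B3LYP-D3(BJ)/def2-SVP, the gas phase, with a barrier measured from the complex of the two partners. The charges are IAO charges and the bond orders are of Wiberg's kind, in the IAO basis. The distances to watch along the path are those of C1-C8 and O3-C9. The point at 1% of the stretch of the path in which the bonds change has an electronic energy at B3LYP-D3(BJ)/def2-SVP in the gas phase of 9.4 kcal/mol above the complex of the two partners, with 2.71 Å for C1-C8 (bond order 0.05), 2.47 Å for O3-C9 (0.07). Where does the transition state lie? The transition state is reached at 33% of the stretch of the path in which the bonds change. How high does it stand? The climb comes out as a barrier of 18.5 kcal/mol at B3LYP-D3(BJ)/def2-SVP in the gas phase, in electronic energy, above the complex of the two partners. Beside it stands a barrier of 26.4 kcal/mol at ωB97M-V/def2-TZVP//B3LYP-D3(BJ)/def2-SVP in the gas phase, in electronic energy, above the complex of the two partners. Is this transition state early or late? Early or late is judged here by the bond orders: on average the two forming bonds have come 29% of their way at the transition state (early under 40%, late over 60%), which makes it early; the place on the way, in per cent of the stretch, is a second measure. The path runs in one stage.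

C1-C8 and O3-C9 are read once more, at the other edge of the stretch. The point at 99% of the stretch of the path in which the bonds change has an electronic energy at B3LYP-D3(BJ)/def2-SVP in the gas phase of 41.4 kcal/mol below the complex of the two partners, with 1.56 Å for C1-C8 (bond order 0.94), 1.37 Å for O3-C9 (1.08). At 99% of that stretch the path is not yet at its end: the energy there lies 17.7 kcal/mol above the minimum at the product end of the path. The calculation gives a -59.1 kcal/mol reaction energy at B3LYP-D3(BJ)/def2-SVP in the gas phase, in electronic energy, between the minima at the two ends of the path. The def2-SVP basis is too small for the bonds of oxidised sulfur. This step's reaction energy is better taken from ωB97M-V/def2-TZVP, which on the same geometries gives -51.3 kcal/mol.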